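`COC(=O)[C:2](C#N)=[N+:1]=[N-:6].CO[C:9]#[CH:8]`

The ring to keep in view is the one the reacting atoms make at the saddle point, five atoms in the order C2, N1, N6, C8, C9, and the step that builds it is `COC(=O)[C:2](C#N)=[N+:1]=[N-:6].CO[C:9]#[CH:8]>>COC(=O)[C@:2]1(C#N)[N:1]=[N:6][CH:8]=[C:9]1OC`. The step drawn here, read from left to right, is a 1,3-dipolar cycloaddition of a diazo compound to an alkyne.

Left partner, for my own later use: `COC(=O)[C:2](C#N)=[N+:1]=[N-:6]`, the diazo compound. Its carbon C2 carries two groups, a methyl ester attached through the carbonyl carbon and a cyano group attached through its own carbon, and it bears no hydrogen. C2 is double-bonded to N1, N1 is double-bonded to N6, and the formal charges as drawn are plus on N1 and minus on N6. Right partner: `[CH:8]#[C:9]OC`, the alkyne. Its triple bond is C9-C8, and the two ends differ: C9 bears a methoxy group through oxygen, and C8 bears one hydrogen.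

Now the product, `COC(=O)[C@:2]1(C#N)[N:1]=[N:6][CH:8]=[C:9]1OC`. Walk round it atom by atom: C2 to N1, N1 to N6, N6 to C8, C8 to C9, C9 back to C2. Two bonds form. C2-C9 forms between the diazo carbon and the methoxy-bearing end of the alkyne. N6-C8 forms between the terminal nitrogen and the hydrogen-bearing end. No bond breaks outright. C2-N1 drops to a single bond, and C9-C8 drops to a double bond. N1-N6 is drawn as a double bond on both sides of the arrow, and the product is drawn with no formal charges.

Check what each reacting atom bears in the product. C2 now has four single bonds, to N1, to C9, to the ester carbon and to the cyano carbon, and it is a stereocentre, drawn as one configuration. N1 and N6 carry no substituents. C8 still bears its hydrogen, and C9 still bears its methoxy group, with the two carbons joined by the double bond. The bond C2-C9 therefore links two substituted carbons, the ester and cyano groups on one end and the methoxy group on the other, while N6-C8 links a bare nitrogen to a carbon bearing hydrogen.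

Counted from the complex of the two partners, the energies are electronic, at B3LYP-D3(BJ)/def2-SVP in the gas phase; how far a bond has come is measured by the share made of its change in Wiberg bond order from end to end of the path. The step has a barrier of 24.4 kcal/mol and a reaction energy of -41.1 kcal/mol. At the saddle point C2-C9 measures 2.26 Å (bond order 0.26) and N6-C8 measures 2.18 Å (bond order 0.31). The 233 steps of its class, computed alike, have a median of 27% for how far the two forming bonds have come at the saddle point, and eight of ten lie between 23% and 30%; here it is 27% on the mean: this step lies inside that span. These steps split at their median reaction energy, -44.0 kcal/mol: the more downhill half has its saddle points at a median of 25%, the other half at 28%: in this class the bonds have come less far at the saddle points of the more downhill steps; this step is of the less downhill half. Three classes, computed alike and ordered by their median reaction energies, each with that median and, behind it, the median of how far the bonds have come at its saddle points: this step's own class, 233 steps: -44.0 kcal/mol, 27%; 342 steps of the kind a [2+2] cycloaddition of a ketene with a carbonyl compound to a beta-lactone: -30.7 kcal/mol, 34%; 158 steps of the kind a loss of carbon monoxide from a furan-2,3-dione to an alpha-oxoketene: +18.8 kcal/mol, 69%. In this step's class the bonds have come within 4 points of the class's median in eight of ten or more of the steps: so much to allow for on a next step of the class; less far the more downhill that next step is.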